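Let us start with what stands on the board, the two molecules `CO[c:2]1[cH:7][cH:4]o[cH:9]1` and `Clc1ccccc1[CH:6]=[O:5]`. The five-membered ring carries a methoxy group on C2. C2 is bonded directly to C9 and reaches C4 through C7, and C4 and C9 are the two ring carbons that flank the ring oxygen. In the second molecule the reacting ends are the carbonyl carbon C6, which bears the ortho-chlorophenyl group, and the carbonyl oxygen O5.

Now the fork. The two ring ends can meet the two carbonyl ends in two ways. We draw one way as `CO[c:2]1[cH:7][cH:4]o[cH:9]1.Clc1ccccc1[CH:6]=[O:5]>>CO[C:2]1=[CH:7][C@H:4]2O[C@@H:9]1[C@@H:6](c1ccccc1Cl)[O:5]2`, where C9-C6 and C4-O5 form, and these are the meta paths. We draw the other as `CO[c:2]1[cH:7][cH:4]o[cH:9]1.Clc1ccccc1[CH:6]=[O:5]>>CO[C:2]1=[CH:7][C@@H:4]2O[C@H:9]1[O:5][C@@H:6]2c1ccccc1Cl`, where C4-C6 and C9-O5 form, and these are the para paths. Each pairing goes by two names, endo and exo, and we add the exo para product `CO[C:2]1=[CH:7][C@H:4]2O[C@@H:9]1[O:5][C@@H:6]2c1ccccc1Cl` and the exo meta product `CO[C:2]1=[CH:7][C@H:4]2O[C@@H:9]1[C@H:6](c1ccccc1Cl)[O:5]2`. In all four paths the reacting atoms form a ring of six atoms at the transition state. In each of them C6-O5 drops to a single bond, and C2-C7 rises to a double bond.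

The forecaster reasoned that the methoxy group on C2 would push density into the ring and concentrate it on the neighbouring terminus C9. It reasoned that C6 would be the electrophilic end of the carbonyl, and that forming C9-C6 would pair the strongest donor site with the strongest acceptor site. The para paths should put C6 on the weaker terminus C4 and bring O5 to C9, and that mismatch should raise the barrier. The forecaster thought that attractive contact between the chlorophenyl ring and the five-membered ring would favour endo in both pairs. The forecaster expected that both meta barriers would stand below both para barriers, and that endo would stand below exo within each pair.

What follows is electronic energy at ωB97M-V/def2-TZVP on geometries from B3LYP-D3(BJ)/def2-SVP in the gas phase, with each barrier counted from the separated molecules, wherever nothing else is named. The blind forecast that the barriers would rise in the order the endo meta path, the exo meta path, the endo para path and the exo para path holds as far as the calculation tells them apart: in rising order of the barrier in electronic energy above the separated molecules at ωB97M-V/def2-TZVP//B3LYP-D3(BJ)/def2-SVP in the gas phase: the endo meta path, 15.4 kcal/mol; the exo meta path, 18.1 kcal/mol; the endo para path, 22.0 kcal/mol, and the exo para path, 22.5 kcal/mol, about the same.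

The two meta paths share their bonds and differ in name, endo against exo. The barrier in electronic energy above the separated molecules at ωB97M-V/def2-TZVP//B3LYP-D3(BJ)/def2-SVP in the gas phase of the endo meta path lies 2.7 kcal/mol below that of the exo meta path. The endo meta path is favoured over the exo meta path, of the paths computed. Across the fork, the barrier in electronic energy above the separated molecules at ωB97M-V/def2-TZVP//B3LYP-D3(BJ)/def2-SVP in the gas phase of the endo meta path lies 6.6 kcal/mol below that of the endo para path. Over all four paths the calculation finds a range of 7.1 kcal/mol between the lowest and the highest value of the barrier in electronic energy above the separated molecules at ωB97M-V/def2-TZVP//B3LYP-D3(BJ)/def2-SVP in the gas phase in the series.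

What do the saddle points look like? By bond order is meant the Wiberg bond order in the IAO basis, by charge the IAO charge, at B3LYP-D3(BJ)/def2-SVP. The transition state is central in all four paths. We begin with the forming bonds: on average the two forming bonds stand at 52% of their change in bond order at the transition state of the endo meta path, and C9-C6 is further along than C4-O5 at the transition state of the endo meta path. That saddle point has a synchronicity of 0.77 at the transition state of the endo meta path. We ask the same of its exo partner: on average the two forming bonds stand at 55% of their change in bond order at the transition state of the exo meta path, and C9-C6 is further along than C4-O5 at the transition state of the exo meta path. There we find a synchronicity of 0.77 at the transition state of the exo meta path. Turning to the para side, on average the two forming bonds stand at 53% of their change in bond order at the transition state of the endo para path, and that saddle point has a synchronicity of 0.82 at the transition state of the endo para path. On average the two forming bonds stand at 54% of their change in bond order at the transition state of the exo para path, with a synchronicity of 0.82 at the transition state of the exo para path.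

Now the charges on the two ring termini. We find C9 with a charge of 0.02 e at the transition state of the endo meta path, and beside it C4 with a charge of 0.19 e. Across the fork stands C9 with a charge of 0.14 e at the transition state of the endo para path, beside C4 with a charge of 0.04 e.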